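`C[C:6](=O)/[C:7]([OH:4])=[C:5](\C)N`

Before any barrier is believed, it has to be clear which atoms take part. The bonds change among three carbons, C5, C6 and C7, and at the saddle point these reacting atoms form a ring of three atoms. The whole step is `C[C:6](=O)/[C:7]([OH:4])=[C:5](\C)N>>[H]/[O+:4]=[C-:7]\[C:5](C)(N)[C:6](C)=O`.

What can be read from the reactant `C[C:6](=O)/[C:7]([OH:4])=[C:5](\C)N`? C7 carries the hydroxyl oxygen O4 and is drawn with a double bond to C5. C5 carries a methyl group and the amino group. C6 is the carbonyl carbon of the acetyl group, and it is attached to C7.

What is different in the product `[H]/[O+:4]=[C-:7]\[C:5](C)(N)[C:6](C)=O`? The acetyl group now stands on C5. The bond C6-C5 forms, and the bond C7-C6 breaks. C7-C5 drops to a single bond, and C7-O4 rises to a double bond as drawn. C5 ends with four single bonds, to the methyl group, the amino group, C6 and C7. C7 keeps only two neighbours, O4 and C5, and is drawn with a negative formal charge, while O4, still holding its hydrogen, is drawn with a positive one. The step is thus a shift of the acetyl group from one carbon to its neighbour.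

How high is the climb for such a shift, and how does the product minimum stand against the reactant minimum? An answer needs a convention, which comes here once: unless something else is named, an energy here is an electronic energy at B3LYP-D3(BJ)/def2-SVP in the gas phase, and a barrier is counted from the minimum at the reactant end of the path. For the climb the calculation gives a 70.0 kcal/mol barrier in electronic energy above the minimum at the reactant end of the path at B3LYP-D3(BJ)/def2-SVP in the gas phase. For the other end of the path it gives a reaction energy of 53.0 kcal/mol in electronic energy between the minima at the two ends of the path at B3LYP-D3(BJ)/def2-SVP in the gas phase.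

How do these values move when the method behind the energies is changed? The same functional without its dispersion term is asked to begin with. The calculation gives a 70.9 kcal/mol barrier in electronic energy above the minimum at the reactant end of the path at B3LYP/def2-SVP//B3LYP-D3(BJ)/def2-SVP in the gas phase. In the comparison, going from B3LYP-D3(BJ)/def2-SVP to B3LYP/def2-SVP//B3LYP-D3(BJ)/def2-SVP, in electronic energy in the gas phase, moves the barrier, counted from the minimum at the reactant end of the path, by 0.9 kcal/mol, which counts as about the same. The product end appears with a reaction energy of 54.4 kcal/mol in electronic energy between the minima at the two ends of the path at B3LYP/def2-SVP//B3LYP-D3(BJ)/def2-SVP in the gas phase.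

What does the next functional, with its own basis set, say? The calculation gives a 68.4 kcal/mol barrier in electronic energy above the minimum at the reactant end of the path at M06-2X/def2-TZVP//B3LYP-D3(BJ)/def2-SVP in the gas phase. In the comparison, going from B3LYP-D3(BJ)/def2-SVP to M06-2X/def2-TZVP//B3LYP-D3(BJ)/def2-SVP, in electronic energy in the gas phase, lowers the barrier, counted from the minimum at the reactant end of the path, by 1.6 kcal/mol. With it comes a reaction energy of 50.6 kcal/mol in electronic energy between the minima at the two ends of the path at M06-2X/def2-TZVP//B3LYP-D3(BJ)/def2-SVP in the gas phase.

One functional remains to be asked. Here the calculation gives a 67.0 kcal/mol barrier in electronic energy above the minimum at the reactant end of the path at ωB97M-V/def2-TZVP//B3LYP-D3(BJ)/def2-SVP in the gas phase, and beside it a reaction energy of 47.5 kcal/mol in electronic energy between the minima at the two ends of the path at ωB97M-V/def2-TZVP//B3LYP-D3(BJ)/def2-SVP in the gas phase. As for the shift, going from B3LYP-D3(BJ)/def2-SVP to ωB97M-V/def2-TZVP//B3LYP-D3(BJ)/def2-SVP, in electronic energy in the gas phase, lowers the barrier, counted from the minimum at the reactant end of the path, by 3.0 kcal/mol.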